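How high is the barrier of this step, when one saddle point can be quoted as so many different numbers?

Let us begin with the drawing: `C[C:4](=[CH2:6])[O:8][CH2:9]/[CH:7]=[CH:1]/c1ccccc1Cl>>C[C:4]([CH2:6][C@@H:1](c1ccccc1Cl)[CH:7]=[CH2:9])=[O:8]`. C4 carries a methyl group, a double bond to the methylene end C6, and O8. O8 is bound to C9, the methylene end of an allyl unit, and the far end of that unit, C1, carries the ortho-chlorophenyl group and a double bond to C7. Going across the arrow, C6-C1 forms and O8-C9 breaks. C4-O8 rises to a double bond and C9-C7 rises to a double bond, while C6-C4 drops to a single bond and C7-C1 drops to a single bond.

As drawn, from left to right, this step is a Claisen-type [3,3]-sigmatropic rearrangement of an allyl vinyl or allyl aryl ether, sulfide or amine.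

In the calculation, the six reacting atoms form a boat ring at the saddle point. The forecaster reasoned that the methyl group on C4 would stabilize the forming carbonyl and ease the barrier slightly. It expected the aryl group on C1 to give up its conjugation early on the path, which should raise the barrier somewhat. The forecaster judged that a boat would pay a penalty on top of a chair barrier. For the overall change, the forecaster reasoned that trading an enol ether for a ketone carbonyl should favour the product strongly, and that the lost styrene-type conjugation should temper this.

Now for the numbers: unless something else is named, barriers are counted from the reactant at its lowest located minimum and given in electronic energy, in the gas phase, at ωB97M-V/def2-TZVP//B3LYP-D3(BJ)/def2-SVP. The calculation places the saddle point at a 34.9 kcal/mol barrier at ωB97M-V/def2-TZVP//B3LYP-D3(BJ)/def2-SVP in the gas phase, in electronic energy, above the reactant at its lowest located minimum. The blind forecast of 34.0 kcal/mol for the barrier in electronic energy above the reactant at its lowest located minimum at ωB97M-V/def2-TZVP//B3LYP-D3(BJ)/def2-SVP in the gas phase was 0.9 kcal/mol too low, which counts as a hit.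

That figure is bare electronic energy, so we can now walk through the other kinds. Zero-point energy is the vibrational energy that a molecule keeps even in its lowest quantum state. Counting that energy, the saddle point stands at a 33.3 kcal/mol barrier at ωB97M-V/def2-TZVP//B3LYP-D3(BJ)/def2-SVP in the gas phase, in electronic energy with zero-point energy, above the reactant at its lowest located minimum. Enthalpy comes next, with a 33.0 kcal/mol barrier at ωB97M-V/def2-TZVP//B3LYP-D3(BJ)/def2-SVP in the gas phase, in enthalpy, above the reactant at its lowest located minimum. Harmonic free energy brings a 34.7 kcal/mol barrier at ωB97M-V/def2-TZVP//B3LYP-D3(BJ)/def2-SVP in the gas phase, in free energy (harmonic, 1 atm), above the reactant at its lowest located minimum. The treatment of low modes after Grimme brings a 34.1 kcal/mol barrier at ωB97M-V/def2-TZVP//B3LYP-D3(BJ)/def2-SVP in the gas phase, in free energy (low modes after Grimme, 1 atm), above the reactant at its lowest located minimum. Moving to the other standard state, harmonic free energy gives a 34.7 kcal/mol barrier at ωB97M-V/def2-TZVP//B3LYP-D3(BJ)/def2-SVP in the gas phase, in free energy (harmonic, 1 M), above the reactant at its lowest located minimum. The low-mode treatment in that state gives a 34.1 kcal/mol barrier at ωB97M-V/def2-TZVP//B3LYP-D3(BJ)/def2-SVP in the gas phase, in free energy (low modes after Grimme, 1 M), above the reactant at its lowest located minimum.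

Now keep the geometries and vary the method. Level after level on the same structures (the saddle point and the minima on both sides, from B3LYP-D3(BJ)/def2-SVP), the barrier in electronic energy above the reactant at its lowest located minimum in the gas phase reads 28.1 kcal/mol at B3LYP-D3(BJ)/def2-SVP, 26.6 kcal/mol at B3LYP-D3(BJ)/def2-TZVP, 36.7 kcal/mol at M06-2X/6-31G(d), 34.7 kcal/mol at ωB97X-D/def2-TZVP and 34.9 kcal/mol at ωB97M-V/def2-TZVP. Three of these levels can also be set beside the level of the geometry. Set against B3LYP-D3(BJ)/def2-SVP, B3LYP-D3(BJ)/def2-TZVP//B3LYP-D3(BJ)/def2-SVP lowers the barrier, counted from the reactant at its lowest located minimum, by 1.5 kcal/mol; both barriers are in electronic energy in the gas phase. Next, set against B3LYP-D3(BJ)/def2-SVP, M06-2X/6-31G(d)//B3LYP-D3(BJ)/def2-SVP raises the barrier, counted from the reactant at its lowest located minimum, by 8.6 kcal/mol; both barriers are in electronic energy in the gas phase. Finally, set against B3LYP-D3(BJ)/def2-SVP, ωB97X-D/def2-TZVP//B3LYP-D3(BJ)/def2-SVP raises the barrier, counted from the reactant at its lowest located minimum, by 6.6 kcal/mol; both barriers are in electronic energy in the gas phase.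

Where does the step lead? The path ends with a reaction energy of -16.9 kcal/mol at ωB97M-V/def2-TZVP//B3LYP-D3(BJ)/def2-SVP in the gas phase, in electronic energy, between the minima at the two ends of the path. The same path has a reaction energy of -16.0 kcal/mol at B3LYP-D3(BJ)/def2-SVP in the gas phase, in electronic energy, between the minima at the two ends of the path. The step as a whole has a reaction energy of -17.8 kcal/mol at ωB97M-V/def2-TZVP//B3LYP-D3(BJ)/def2-SVP in the gas phase, in electronic energy, between the reactant and the product, each at its lowest located minimum. The blind forecast of -16.0 kcal/mol for the reaction energy in electronic energy between the reactant and the product, each at its lowest located minimum at ωB97M-V/def2-TZVP//B3LYP-D3(BJ)/def2-SVP in the gas phase was 1.8 kcal/mol too high, which counts as a hit.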